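The groups on and next to the reacting atoms can be read off the reaction as drawn: `COC(=O)[C@@:7]12[C@H](c3cccs3)C[C@@H:5]([CH:2]=[CH:6]1)[O:1][C:3]2=O>>COC(=O)[C:7]1=[CH:6][CH:2]=[CH:5]C[C@H]1c1cccs1.O=[C:3]=[O:1]`.

The step drawn here, read from left to right, is a retro-Diels-Alder loss of carbon dioxide from the bicyclic adduct of a 2-pyrone and an alkene.

What sits on C7 and on C5? C7 carries the methyl ester group and has, as its ring neighbour, a carbon bearing a thienyl group and one hydrogen. C5 carries one hydrogen and O1, and its ring neighbour is a methylene carbon, which is bonded to the thienyl-bearing carbon.

What links these two carbons in the reactant? Three bridges of two atoms each run between them. One is the pair of carbons just named. Another is C6 and C2, joined by a double bond, with C6 on C7 and C2 on C5. The third is C3 and O1, with C3 on C7, O1 on C5, and a carbonyl oxygen on C3.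

What stands on the product side? There are two molecules. One is a cyclohexadiene, whose ring holds six carbons and carries the methyl ester group and, on the neighbouring ring carbon, the thienyl group. The other is carbon dioxide, made up of C3, O1 and the carbonyl oxygen of C3.

Which bonds are gone, and which are new? C7-C3 breaks and C5-O1 breaks. No new bond joins two atoms that stand apart in the reactant. C7-C6 rises to a double bond, and C2-C5 rises to a double bond. C6-C2 drops to a single bond. O1-C3 rises to a double bond.

A reaction energy is the difference between the separate, relaxed molecules of the two sides; both levels are run on one set of geometries, from B3LYP-D3(BJ)/def2-SVP; the energies are electronic, in the gas phase. From B3LYP/def2-SVP to B3LYP-D3(BJ)/def2-SVP this step's reaction energy goes from -19.2 kcal/mol to -11.2 kcal/mol: the reaction energy shifts by +8.0 kcal/mol. Within the class, over 384 counted steps, the shift has a median of +6.2 kcal/mol, eight of ten from +5.5 kcal/mol to +7.2 kcal/mol; among those counted, this step lies over that span. Given a further step of the class, add 6.2 kcal/mol to its reaction energy at B3LYP/def2-SVP to estimate the one at B3LYP-D3(BJ)/def2-SVP, allowing 1.0 kcal/mol, that span's farthest reach from its median; what the margin covers is the shift's spread among the counted steps, not the error of either level. For this step the rule yields -19.2 kcal/mol plus 6.2 kcal/mol, that is -13.0 kcal/mol, against -11.2 kcal/mol at B3LYP-D3(BJ)/def2-SVP, 1.8 kcal/mol away, outside the margin.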